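The forecaster could see the two drawn structures, the bonds that change, the level and the medium, and no number of the calculation. The reactant is `[H]/N=C\[C:1]12O[N:8]1[C:3](C)=[CH:2]2`. In it C1 is bonded to the oxygen, to N8, to C2 and to the carbon of the imine group. The oxygen is also bonded to N8, so these three atoms close a three-membered ring. N8 is further bonded to C3, which carries the methyl group and is joined to C2 by a double bond, so a four-membered ring shares one edge with the small ring. That shared edge is the bond C1-N8, and it breaks. The product is `[H]/N=C\[c:1]1o[n:8][c:3](C)[cH:2]1`, a five-membered ring in which the oxygen stands between C1 and N8.

The forecaster reasoned that two small fused rings would open into a flat ring of much greater stability. From so large a driving force it expected a transition state that would come while the skeleton still looks like the reactant. The forecaster argued that the bridging bond should need only some stretching before the energy starts to go down. It thought that the neighbouring double bond and a lone pair on the oxygen would begin to spread into the ring as the bridge opens, and that this should ease the climb. The imine group was thought to give the developing character at C1 some help, which should take a little off the barrier. Against this the forecaster weighed that a single bond would still cost real energy to begin breaking. For the length it expected a stretched bridge that should remain short of the separation in the product.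

The geometry comes first. The optimised structures have C1-N8 measuring 1.46 Å at the reactant end of the path and C1-N8 measuring 1.92 Å at the transition state. The forecast of 1.90 Å for C1-N8 came out 0.02 Å too short, which counts as a hit.

For the energies a convention is needed: barriers are counted from the minimum at the reactant end of the path; unless something else is named they are given in electronic energy, in the gas phase, at ωB97M-V/def2-TZVP//B3LYP-D3(BJ)/def2-SVP. The climb to the saddle point comes out as a barrier in electronic energy above the minimum at the reactant end of the path at ωB97M-V/def2-TZVP//B3LYP-D3(BJ)/def2-SVP in the gas phase that comes to 26.0 kcal/mol. On that height, the blind forecast of 18.0 kcal/mol for the barrier in electronic energy above the minimum at the reactant end of the path at ωB97M-V/def2-TZVP//B3LYP-D3(BJ)/def2-SVP in the gas phase came out 8.0 kcal/mol too low. Between the two minima the calculation finds a reaction energy in electronic energy between the minima at the two ends of the path at ωB97M-V/def2-TZVP//B3LYP-D3(BJ)/def2-SVP in the gas phase that comes to -69.0 kcal/mol.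

How far has the bridge gone at the saddle point? Here the bond orders are of Wiberg's kind, in the IAO basis and the charges are IAO charges, at B3LYP-D3(BJ)/def2-SVP. The breaking bond shows a C1-N8 bond order of 0.38 at the transition state, and C1-N8 stands at 69% of its change in bond order. As for the shape of the path, the path runs in one stage. Now the place of the saddle point along it: the blind forecast that the transition state would be early does not hold: the saddle point is late.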